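Read from the structures, the reaction `CC[C:1]#[N+:3][N-:7]C.c1coc([CH:9]=[O:5])n1>>CC[C:1]1=[N:3][N:7](C)[C@@H:9](c2ncco2)[O:5]1` has an ethyl group on C1 and a methyl group on N7, while C9 is an aldehyde carbon that bears one hydrogen and an oxazole ring, joined through the ring carbon lying between the ring oxygen and the ring nitrogen. The step drawn here, read from left to right, is a 1,3-dipolar cycloaddition of a nitrile imine to a carbonyl group. On the left stand two molecules. In `CC[C:1]#[N+:3][N-:7]C`, C1 is triply bonded to N3, which carries a formal positive charge, and N7 carries a formal negative charge. In `[O:5]=[CH:9]c1ncco1`, C9 and O5 make up the carbonyl group, with a double bond between them. On the right stands one molecule, `CC[C:1]1=[N:3][N:7](C)[C@@H:9](c2ncco2)[O:5]1`, and it bears no formal charges. Two bonds form: C1-O5 joins the carbonyl oxygen to the carbon bearing the ethyl group, and N7-C9 joins the nitrogen bearing the methyl group to the carbonyl carbon. The atoms C1, N3, N7, C9 and O5 make up a five-membered ring. C1-N3, drawn triple on the left, is drawn double on the right, and O5-C9 drops to a single bond. With its new bond to N7, C9 holds four different groups and is a stereocentre, drawn with one configuration. The class is one in which two molecules become one; energies, geometries and harmonic frequencies alike come from B3LYP-D3(BJ)/def2-SVP, gas phase; both reaction energies are taken between the separate, relaxed molecules of the two sides, the reactant side's energy being taken off the product side's. For this step the calculation gives a reaction energy of -53.7 kcal/mol in electronic energy and of -49.1 kcal/mol with zero-point energy: its correction is +4.6 kcal/mol. The correction is a change in zero-point energy, the energy that every vibration keeps even at absolute zero: one molecule made from two has more vibrations than the two had together. Leaving the class aside and counting all 22,029 computed steps in which two molecules become one, none larger than 28 non-hydrogen atoms, the median of the corrections is +4.5 kcal/mol and four in five fall between +3.4 kcal/mol and +5.6 kcal/mol; without a class to go by, the estimate is the electronic reaction energy plus 4.5 kcal/mol, give or take 1.1 kcal/mol. That count is mostly of cycloadditions, though, and a whole class of any kind can lie outside its margin. For the 67 steps counted in this class alone the correction has a median of +5.2 kcal/mol and spans +4.2 kcal/mol to +6.3 kcal/mol in four cases of five; this step lies inside that range. The class's rule gives a further step's reaction energy with zero-point energy as its electronic reaction energy plus 5.2 kcal/mol, give or take 1.1 kcal/mol, as far as that range reaches from the median; neither margin says how accurate a reaction energy is at this level: each measures the spread of the correction. On this step, by the count of molecules alone, -53.7 kcal/mol plus 4.5 kcal/mol gives -49.2 kcal/mol, 0.1 kcal/mol from the computed -49.1 kcal/mol: inside the count's margin of 1.1 kcal/mol. With the class's median instead, -53.7 kcal/mol plus 5.2 kcal/mol makes -48.5 kcal/mol, 0.6 kcal/mol away from the computed -49.1 kcal/mol, inside the class's margin of 1.1 kcal/mol; on this step the rule by the count of molecules is the closer of the two.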